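Which bonds have to be made and broken here? Read them off the labels in `C[C:9]1(C)[C:1](=O)[O:3][C@H:5]1c1ccc(Br)cc1>>C[C:9](C)=[CH:5]c1ccc(Br)cc1.O=[C:1]=[O:3]`. The step drawn here, read from left to right, is a loss of carbon dioxide from a beta-lactone ([2+2] cycloreversion to an alkene).

What do you have on the left? One molecule, the beta-lactone, with a four-membered ring. Its carbonyl carbon is C1, bonded to O3 and to C9; O3 is bonded to C5, and C5 to C9. What sits on those atoms? C9 carries two methyl groups, and C5 carries one hydrogen and a para-bromophenyl group, with its configuration drawn. And on the right? Two molecules: the alkene `CC(C)=Cc1ccc(Br)cc1` and carbon dioxide, `O=C=O`.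

Now the bonds, label by label. Two bonds break, C9-C1 and C5-O3, and the ring is open. C9-C5, single on the left, rises to a double bond in the alkene. O3-C1, single on the left, rises to a double bond in carbon dioxide. Does any new pair of atoms get joined? No: C9 and C5 were already neighbours in the ring, and O3 and C1 were too.

A reaction energy is the difference between the separate, relaxed molecules of the two sides; the geometries come from B3LYP-D3(BJ)/def2-SVP and stay the same at both levels; the energies are electronic, in the gas phase. This step's reaction energy is -10.4 kcal/mol at B3LYP-D3(BJ)/def2-SVP and -8.9 kcal/mol at ωB97M-V/def2-TZVP; that is a shift of +1.5 kcal/mol. Among the 172 steps counted for this class, shifts run from +0.3 kcal/mol to +1.7 kcal/mol in eight cases of ten, with a median of +1.2 kcal/mol; among those counted, this step lies inside that span. On a further step of the class, its reaction energy at B3LYP-D3(BJ)/def2-SVP plus 1.2 kcal/mol stands for the one at ωB97M-V/def2-TZVP, usually to within 0.9 kcal/mol, as far as that span reaches from the median; the margin tells how well the one level can stand in for the other in this class, not how accurate either is. Worked on this step, -10.4 kcal/mol plus 1.2 kcal/mol makes -9.2 kcal/mol; the calculation at ωB97M-V/def2-TZVP has -8.9 kcal/mol, 0.3 kcal/mol away, inside the margin.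

How often such an estimate holds was counted on some computed cases of the class; for further cases it may hold less often.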